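The forecaster thought first of a small ring opening into a larger one in a single motion. Before going through that reasoning, here is what the drawing shows. The reactant `C[C:1](=[O:6])N[C:3]1([OH:9])N[C:4]1(C)C` has a three-membered ring made of C3, a nitrogen and C4. C3 carries the hydroxyl group O9-H9 and the nitrogen of an acetamide, whose carbonyl is C1 with O6. C4 carries two methyl groups. On the way to `C[C:4]1(C)N[C:3](=[O:9])N[C:1]1(C)[OH:6]`, C4-C3 breaks and C1-C4 forms, which leaves a five-membered ring. In the same step O9-H9 breaks and O6-H9 forms, so the hydroxyl group ends up on C1 and C3 becomes a carbonyl carbon.

Now the forecast. The forecaster reasoned that opening the three-membered ring and making a carbonyl at C3 flanked by two nitrogens should release a good deal of energy. It reasoned that this release should pull the saddle point toward the reactant side. The forecaster argued that C1 would have to pyramidalize and accept a carbon bearing four substituents, which it thought would cost energy and keep the barrier from being low. It thought the two methyl groups on C4 should help by supporting positive character there as C4-C3 stretches. Weighing these pulls, the forecaster concluded that the transition state would be central overall. For the proton, the forecaster pictured an easy transfer through a six-membered arrangement. It reasoned that O6 would become basic enough only once C1 is under attack, so it expected the proton to trail the heavy atoms somewhat. On C4-C3 the forecaster expected a clearly stretched bond at the saddle point.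

Now the computed geometry. The reacting atoms form a ring of six atoms at the transition state. Start with the ring bond that opens: the optimised structures have C4-C3 at 1.50 Å at the reactant end of the path and C4-C3 at 1.80 Å at the transition state. For this distance, the forecast of 2.10 Å for C4-C3 is 0.30 Å longer than the calculated value. The partner contact is C1-C4 at 2.48 Å.

Next the proton. It sits between the two oxygens, with O9-H9 at 1.31 Å and O6-H9 at 1.14 Å. The forecast of 1.30 Å for O6-H9 is 0.16 Å longer than the calculated value. The saddle point has a single imaginary frequency of 981i cm-1. Within that mode, O9-H9 makes up 56% of the stretching of the four forming and breaking bonds in the imaginary mode, and O6-H9 makes up 42% of the stretching of the four forming and breaking bonds in the imaginary mode.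

Note to self on definitions before the next numbers: charges are IAO charges and bond orders are Wiberg bond orders in the IAO basis. For the two bonds at C4, C4-C3 stands at 49% of its change in bond order at the transition state, and C1-C4 stands at 24% of its change in bond order. For the two bonds at H9, O9-H9 stands at 57% of its change in bond order, and O6-H9 stands at 58% of its change in bond order. By this measure the proton is ahead of the heavy atoms, so the forecast that it would trail them does not hold. The calculation also says that C4-C3 is further along than C1-C4 at the transition state. Averaging, on average the four forming and breaking bonds stand at 47% of their change in bond order at the transition state. Regarding where the saddle point sits on the path, the blind forecast that the transition state would be central holds: the transition state is central.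

Last, the energies, with the convention stated once: what follows is electronic energy at B3LYP-D3(BJ)/def2-SVP in the gas phase wherever nothing else is named, with each barrier counted from the minimum at the reactant end of the path. Between the two ends the calculation finds a reaction energy of -36.4 kcal/mol in electronic energy between the minima at the two ends of the path at B3LYP-D3(BJ)/def2-SVP in the gas phase. The climb to the saddle point comes out as a barrier of 55.4 kcal/mol in electronic energy above the minimum at the reactant end of the path at B3LYP-D3(BJ)/def2-SVP in the gas phase. On the height, the blind forecast of 34.0 kcal/mol for the barrier in electronic energy above the minimum at the reactant end of the path at B3LYP-D3(BJ)/def2-SVP in the gas phase lies 21.4 kcal/mol under the calculated value.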